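Let us put the reactant on the board, `C[N:5]1[C:2](=O)[NH:6][CH2:9]1`, and read what is drawn. It is a ring of four atoms: N5, C2, N6 and C9. N5 carries a methyl group. C2 carries the carbonyl oxygen and sits between the two nitrogens. N6 carries a hydrogen, and C9 is a methylene group that joins N6 to N5 on the other side. On the right of the arrow we have two fragments, `[NH:6]=[CH2:9]` and `C[N:5]=[C:2]=O`.

Now we mark the bonds. C9-N5 breaks, and N6-C2 breaks; these are opposite edges of the ring, so the ring falls into two pieces. The other two edges remain inside the fragments. C9-N6 rises to a double bond in the imine, and N5-C2 rises to a double bond in the methyl isocyanate. All four reacting atoms are the ring atoms themselves, so the transition state is a ring of four atoms as well.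

That leaves us with questions we cannot settle from the drawing. Do the two breaking bonds go at once or one after the other? Where along the way does the top of the path lie? And how high is it?

Before we walk the path we need two conventions. For every number on the bonds, bond orders are Wiberg bond orders in the IAO basis. For the energies, energies are given in electronic energy at B3LYP-D3(BJ)/def2-SVP in the gas phase, unless something else is named, and a barrier is counted from the minimum at the reactant end of the path.

We start at the reactant end and look at the two ring edges that are to be cut, their lengths and their bond orders. The calculation gives us this starting picture of the ring: at 2% of the stretch of the path in which the bonds change the electronic energy at B3LYP-D3(BJ)/def2-SVP in the gas phase is 12.8 kcal/mol above the minimum at the reactant end of the path, with C9-N5 at 1.57 Å (bond order 0.93), N6-C2 at 1.43 Å (0.99).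

Next we want to know where the summit stands on this scale, and the calculation says that the transition state comes at 34% of the stretch of the path in which the bonds change. What do the two edges look like at that place? There, at the transition state, N6-C2 is less advanced than C9-N5.

Let us move past the top to the middle of the stretch and look at the same two edges again, side by side, with the methylene carbon and the methylated nitrogen on one side and the carbonyl carbon and its other nitrogen on the other. By the calculation, at 50% of the stretch of the path in which the bonds change the electronic energy at B3LYP-D3(BJ)/def2-SVP in the gas phase is 36.9 kcal/mol above the minimum at the reactant end of the path, with C9-N5 at 2.51 Å (bond order 0.07), N6-C2 at 1.62 Å (0.66).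

Anyone at the board can set these two snapshots next to each other and read each edge for itself. The question of sequence has its own answer from the calculation: along the path C9-N5 changes before N6-C2. Is there a resting place between the two cuts? The calculation finds that the path runs in two stages through a single transition state, with no minimum between them.

What remains is the height. For the opening of this ring the calculation gives a 44.9 kcal/mol barrier in electronic energy above the minimum at the reactant end of the path at B3LYP-D3(BJ)/def2-SVP in the gas phase. On the same geometries, the second method gives a 47.7 kcal/mol barrier in electronic energy above the minimum at the reactant end of the path at ωB97M-V/def2-TZVP//B3LYP-D3(BJ)/def2-SVP in the gas phase.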